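`c1cccc(-c2cc(c[n:1]n2)-c2cc(OC(C)C)ccc2)c1.Fc1ccc([CH2:2][Br:6])cc1`

What is the barrier of this step, and what does that word stand for when one saddle point carries several numbers?

The bonds at stake are N1-C2 and C2-Br6, labelled in the reaction `c1cccc(-c2cc(c[n:1]n2)-c2cc(OC(C)C)ccc2)c1.Fc1ccc([CH2:2][Br:6])cc1>>C(Oc1cc(ccc1)-c1cc(n[n+:1](c1)[CH2:2]c1ccc(F)cc1)-c1ccccc1)(C)C.[Br-:6]`. On the left, N1 is a ring nitrogen of the substrate, next to the second ring nitrogen, and C2 is the methylene carbon of the fluorobenzyl bromide, bonded to Br6. On the right, N1 carries the fluorobenzyl group through C2 and bears a formal positive charge, and Br6 stands alone as bromide. So N1-C2 forms and C2-Br6 breaks.

As drawn, the step is a halide displacement at carbon by the ring nitrogen of a pyridine-type heteroarene.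

How high is the saddle point between these two sides? What happens to that height when the kind of energy changes? And from where is it counted?

The neural network potential OrbMol v2 yielded both geometries and energies. Throughout, the scale is gas-phase electronic energy, from the separated molecules, save where noted. In that setting the step has a 19.1 kcal/mol barrier, in electronic energy, above the isolated molecules. The barrier comes from a single initial conformer.

The next question concerns the kind of energy. The treatment of low modes after Grimme gives each vibration an entropy between that of a harmonic oscillator and that of a free rotor, closer to the rotor the softer the vibration, while zero-point energy and enthalpy stay harmonic. With that treatment the step has a 34.4 kcal/mol barrier, in free energy (Grimme's treatment of low modes, 298 K, 1 atm), above the separate molecules. The barrier from the separate molecules rises by 15.3 kcal/mol when free energy takes the place of electronic energy.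

The last question concerns the zero of the count, and two reacting molecules offer two of them. Returning to electronic energy, the step has a 31.1 kcal/mol barrier, in electronic energy, above the complex of the two partners. The electronic barrier is 12.0 kcal/mol higher from the complex of the two partners than from the isolated molecules. The free-energy counterpart is a 31.6 kcal/mol barrier, in free energy, above the complex of the two partners. The potential was fitted to ωB97M-V in def2-TZVPD.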